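Two ketenes meet in `C[Si](C)(C)C=[C:2]=[O:8].C[C:3](C)=[C:7]=O>>C[Si](C)(C)/C=[C:2]1\[O:8][C:7](=O)[C:3]1(C)C`. C2 is the central carbon of the silyl-substituted ketene: it carries O8 by a double bond and stands next to the carbon that bears the trimethylsilyl group. C7 is the central carbon of the other ketene, and its neighbour C3 carries two methyl groups. As drawn, from left to right, this step is a [2+2] cycloaddition of two ketenes to a 4-alkylidene beta-lactone (the diketene type). Two bonds form, C3-C2 and C7-O8. The product as drawn holds a four-membered ring. C3-C7 drops to a single bond and C2-O8 drops to a single bond, while C7 keeps its other oxygen as a carbonyl group and C2 keeps a double bond to the silyl-bearing carbon outside the ring.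

The forecaster reasoned that the silyl group would be the main brake on the step. It expected silyl ketenes to be unusually stable as cumulenes. Pulling C2 and O8 into the ring should therefore cost more than for a simple alkyl ketene. The barrier should then lie above those of ordinary ketene dimerizations. The forecaster reasoned that two pi bonds traded for two sigma bonds should make the reaction clearly downhill. It expected the four-membered ring and the lost stabilization of the silyl ketene to temper that gain.

Two questions now arise: how high the barrier is, and where the step ends. For both, energies are given in electronic energy at ωB97M-V/def2-TZVP//B3LYP-D3(BJ)/def2-SVP in the gas phase, unless something else is named, and a barrier is counted from the separated molecules. The calculation gives a barrier of 21.2 kcal/mol in electronic energy above the separated molecules at ωB97M-V/def2-TZVP//B3LYP-D3(BJ)/def2-SVP in the gas phase. The blind forecast of 27.0 kcal/mol for the barrier in electronic energy above the separated molecules at ωB97M-V/def2-TZVP//B3LYP-D3(BJ)/def2-SVP in the gas phase lies 5.8 kcal/mol over the calculated value.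

That number depends on where the count begins. The complex as starting point brings a barrier of 25.0 kcal/mol in electronic energy above the complex of the two partners at ωB97M-V/def2-TZVP//B3LYP-D3(BJ)/def2-SVP in the gas phase. Counted from the complex of the two partners the barrier in electronic energy at B3LYP-D3(BJ)/def2-SVP in the gas phase is 5.2 kcal/mol higher than counted from the separated molecules. The depth of the complex is no sharp number here: in a double-zeta basis close partners borrow each other's basis functions, and that lowers both the complex and the transition state by a few kcal/mol against the separated molecules.

The next variable is the method, applied to unchanged geometries. With the saddle point and the minima on both sides kept as optimised at B3LYP-D3(BJ)/def2-SVP, the barrier in electronic energy above the separated molecules in the gas phase comes to 20.1 kcal/mol at B3LYP-D3(BJ)/def2-SVP, 26.2 kcal/mol at B3LYP/6-31G(d), 19.2 kcal/mol at B3LYP-D3(BJ)/6-31G(d), 23.0 kcal/mol at M06-2X/def2-TZVP and 21.2 kcal/mol at ωB97M-V/def2-TZVP. Taking these one at a time, going from B3LYP-D3(BJ)/def2-SVP to B3LYP/6-31G(d)//B3LYP-D3(BJ)/def2-SVP, in electronic energy in the gas phase, raises the barrier, counted from the separated molecules, by 6.1 kcal/mol. Second, going from B3LYP-D3(BJ)/def2-SVP to B3LYP-D3(BJ)/6-31G(d)//B3LYP-D3(BJ)/def2-SVP, in electronic energy in the gas phase, moves the barrier, counted from the separated molecules, by 0.9 kcal/mol, which counts as about the same. Third, going from B3LYP-D3(BJ)/def2-SVP to M06-2X/def2-TZVP//B3LYP-D3(BJ)/def2-SVP, in electronic energy in the gas phase, raises the barrier, counted from the separated molecules, by 2.9 kcal/mol.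

Four continuum settings come last. In the opening case, going from the gas phase to a conductor-like polarizable continuum model of acetonitrile at B3LYP-D3(BJ)/def2-SVP, in electronic energy, lowers the barrier, counted from the separated molecules, by 5.0 kcal/mol. Under the second model of that medium, going from the gas phase to the SMD (solvation model based on density) continuum model of acetonitrile at B3LYP-D3(BJ)/def2-SVP, in electronic energy, lowers the barrier, counted from the separated molecules, by 4.9 kcal/mol. Turning to the other medium, going from the gas phase to a conductor-like polarizable continuum model of toluene at B3LYP-D3(BJ)/def2-SVP, in electronic energy, lowers the barrier, counted from the separated molecules, by 2.6 kcal/mol. Under its second model, going from the gas phase to the SMD (solvation model based on density) continuum model of toluene at B3LYP-D3(BJ)/def2-SVP, in electronic energy, lowers the barrier, counted from the separated molecules, by 1.5 kcal/mol.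

Where the step leads remains to be said. The path has a -22.2 kcal/mol reaction energy in electronic energy between the minima at the two ends of the path at ωB97M-V/def2-TZVP//B3LYP-D3(BJ)/def2-SVP in the gas phase. It also has a -20.6 kcal/mol reaction energy in electronic energy between the minima at the two ends of the path at B3LYP-D3(BJ)/def2-SVP in the gas phase. The step has a -26.0 kcal/mol reaction energy in electronic energy between the separate, relaxed molecules of the two sides at ωB97M-V/def2-TZVP//B3LYP-D3(BJ)/def2-SVP in the gas phase. The blind forecast of -19.0 kcal/mol for the reaction energy in electronic energy between the separate, relaxed molecules of the two sides at ωB97M-V/def2-TZVP//B3LYP-D3(BJ)/def2-SVP in the gas phase lies 7.0 kcal/mol over the calculated value.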